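The question is this: for the step `CC(=O)OCc1cc[c:7](-[c:4]2[n:2][o:5][c:3](=O)[o:8]2)cn1>>CC(=O)OCc1cc[c:7]([N:2]=[C:4]=[O:8])cn1.O=[C:3]=[O:5]`, how far along its path does the saddle point lie, and where does that place the step among others of its class?

The bonds to be made and broken are these: C7-N2 forms, C7-C4 breaks, N2-O5 breaks and C3-O8 breaks. That is one new bond and three lost ones, and beside them C4-O8 rises to a double bond and O5-C3 rises to a double bond. The one reactant is `CC(=O)OCc1ccc(-c2noc(=O)o2)cn1`, and the two products are the isocyanate `CC(=O)OCc1ccc(N=C=O)cn1` and carbon dioxide `O=C=O`. The step drawn here, read from left to right, is a loss of carbon dioxide from a dioxazolone to an isocyanate (the Lossen type).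

In the reactant the dioxazolone is a five-membered ring of two carbons, two oxygens and one nitrogen, and it hangs as a substituent on a pyridine. Going round the ring from C4, one meets N2, O5, C3 and O8, and O8 is joined back to C4. C4 is the ring carbon that bears the pyridine, through C7, and it holds N2 and O8 as its two ring neighbours. N2 carries no group of its own: its two neighbours are C4 and O5. C3 is the carbonyl carbon of the ring, with its exocyclic oxygen and with O5 and O8 as ring neighbours.

C7 is a carbon of the pyridine ring. Its two ring neighbours each carry hydrogen, and the ring nitrogen stands meta to it. The ring carbon para to C7 lies next to the ring nitrogen and bears a methylene group, and that methylene carries the oxygen of an acetate ester.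

Reading across the arrow, the pyridine carbon C7 moves off C4 and onto N2, which parts from O5. C3 leaves with O5 and its exocyclic oxygen as the carbon dioxide. C4 stays joined to N2, keeps O8 and ends as the carbon of the isocyanate, with the chain C7, N2, C4, O8 running from the pyridine ring. The pyridine ring, the methylene group and the acetate ester stand alike on both sides of the arrow. All species are neutral as drawn.

Energies are electronic, at B3LYP-D3(BJ)/def2-SVP in the gas phase, counted from the minimum at the reactant end of the path; how far a bond has come means the share made of its change in Wiberg bond order between the path's two ends. This step's barrier is 41.9 kcal/mol and its reaction energy -46.4 kcal/mol. At the saddle point C7-N2 measures 2.15 Å (bond order 0.17), C7-C4 measures 1.52 Å (bond order 0.85), N2-O5 measures 1.93 Å (bond order 0.35) and C3-O8 measures 2.15 Å (bond order 0.19). The 65 steps of its class, computed alike, have a median of 45% for how far the four forming and breaking bonds have come at the saddle point, and eight of ten lie between 44% and 46%; here it is 45% on the mean: this step lies at that median. Up to a reaction energy of -46.0 kcal/mol, their median, these steps make up the more downhill half, with saddle points at a median of 45%; the other half at 46%: within a point of each other: in this class the two halves do not part; this step is of the more downhill half. Its class beside two others computed alike, in the order of their median reaction energies; each gives that median and the median of how far the bonds have come at the saddle points: this step's class, 65 steps: -46.0 kcal/mol, 45%; a 1,3-dipolar cycloaddition of an azimine to an alkene, 45 steps: -26.9 kcal/mol, 39%; a 1,5-electrocyclisation of a vinyldiazo compound to a 3H-pyrazole, 58 steps: -2.4 kcal/mol, 41%. A next step of this step's class has one point to allow for around the class's median: eight of ten or more of its steps keep within that. At the more reliable ωB97M-V/def2-TZVP the median reaction energy for the 1,5-electrocyclisation of a vinyldiazo compound to a 3H-pyrazole would be about -9 kcal/mol in place of -2.4 kcal/mol.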